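Let us begin with what the forecaster saw: the drawn structures, the bonds that change and the question asked. It saw no computed number. Here is the reaction as drawn: `O=c1o[c:6]2c(cc[c:8]([cH:9]2)OC)c(Cn2cnnc2)c1.[CH3:2]>>C1(Cn2cnnc2)C2[C:6](OC(=O)C=1)[C@@H:9]([C:8](OC)=CC=2)[CH3:2]`. As drawn, the step is an attack of a small carbon radical at a carbon of a six-membered aromatic ring.

We read the board together. C9 carries one hydrogen and is bonded to C8, which bears the methoxy group, and to C6, which bears the ring oxygen. In the product C9 carries that hydrogen and the methyl carbon C2 as well. C9-C2 is the new bond, and C6-C9 and C8-C9 each drop to a single bond. The plain drawing of the product, `n1(CC2C3[C]([C@@H](C(OC)=CC=3)C)OC(C=2)=O)cnnc1`, puts the unpaired electron on C6.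

How high should this climb be? The forecaster reasoned from a methyl radical adding to a plain benzene ring. It expected the spin of the adduct to land on C6 and C8, each with an oxygen lone pair beside it. It also expected the spin to spread through the ring-fusion carbon into the unsaturated lactone, which was a mistake: the lactone's alkene is attached meta to C9, and resonance puts the spin on the ortho and para carbons. The forecaster reasoned that part of the expected gain should appear at the transition state and bring the barrier down slightly. The forecaster reasoned that the two flanking oxygens should make C9 electron-rich, and that polar assistance should be poor with a weakly nucleophilic methyl radical. It concluded that the barrier should lie slightly below the benzene value. The forecaster reasoned that an exothermic addition should have an early transition state, with a forming bond that should stay long, typical of methyl additions to aromatic carbons.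

Now we need energies, and gas-phase electronic energy is meant, counted from the separate molecules. The source of both energies and geometries is a neural network potential, OrbMol v2.

The addition of the methyl radical to C9 has a barrier that comes to 7.9 kcal/mol. The blind guess of 8.0 kcal/mol for the barrier proved 0.1 kcal/mol too high. For the step as a whole we write down a -16.9 kcal/mol reaction energy between the separate, relaxed molecules of both sides. The path was followed from a single starting conformer.

Next we look at the ring bonds around C9, picture by picture. For C6-C9 the calculation gives C6-C9 at 1.39 Å at the start of the path, a C6-C9 distance of 1.41 Å at the transition state and a C6-C9 distance of 1.49 Å at the path's product end. Its neighbour C8-C9 shows C8-C9 measuring 1.38 Å at the path's reactant end, a C8-C9 distance of 1.41 Å in the transition state and a C8-C9 distance of 1.50 Å at the end of the path.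

That leaves the new bond. The optimised product has C9-C2 of length 1.55 Å at the path's product end. The saddle point has C9-C2 of length 2.17 Å in the transition structure. The guess of 2.30 Å for C9-C2 turned out 0.13 Å too long. The potential stands in for ωB97M-V in def2-TZVPD. A correction fitted to DFT on similar steps raised the energy of the separated reactants by four tenths of a kcal/mol.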